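`N#Cc1ccc(-[n:1]2[n:8][n:2][c:7](C(F)(F)F)[n:4]2)cc1>>N#Cc1ccc([N-:1][N+:4]#[C:7]C(F)(F)F)cc1.[N:8]#[N:2]`

`COC(=O)C[n:1]1[n:8][n:2][c:7](C(F)(F)F)[n:4]1>>COC(=O)C[N-:1][N+:4]#[C:7]C(F)(F)F.[N:8]#[N:2]`

The two reactions shown share their class: either one, taken from left to right as drawn, is a loss of dinitrogen from a 2-substituted tetrazole to a nitrile imine.

Single change between the two structures: the group on N1, which is 4-cyanophenyl in the 4-cyanophenyl member and (methoxycarbonyl)methyl in the (methoxycarbonyl)methyl member. Left-hand side of each reaction: one molecule, with a five-membered ring of N1, N8, N2, C7 and N4 and a trifluoromethyl group on C7. Right-hand side: two molecules. One is dinitrogen, made of N8 and N2. The other is an open chain running from the group through N1 and N4 to C7, with a negative formal charge on N1, a positive formal charge on N4, and the trifluoromethyl group on C7.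

Gone from the drawing: C7-N2 and N1-N8, which both break. New on the right-hand side: C7-N4 is drawn as a triple bond, and so is N8-N2; on the left-hand side, each of these two is a ring bond.

Now the group itself. It sits on N1 on both sides, and N1 is an atom with a breaking bond. In the 4-cyanophenyl member, a benzene ring carbon is attached to N1, with the cyano group opposite it on that ring. In the (methoxycarbonyl)methyl member, a methylene carbon is attached to N1, and that methylene carries the ester group.

Neither the level nor the medium changes: each number is a reaction energy at B3LYP-D3(BJ)/def2-SVP in the gas phase; reaction energies are ranked with their signs, the more negative being the lower, and not ranked at 1.0 kcal/mol or less apart; the structures of reactants and products were optimised once, at B3LYP-D3(BJ)/def2-SVP, and their harmonic frequencies come from that level too; a reaction energy is, for both members, the difference between the separate, relaxed molecules of the two sides, left-hand side subtracted from right-hand side; zero-point correction means adding, for each molecule, the energy that its harmonic vibrations keep at absolute zero.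

The 4-cyanophenyl member has a reaction energy of 20.1 kcal/mol in electronic energy, the (methoxycarbonyl)methyl member one of 23.9 kcal/mol; the two differ by 3.8 kcal/mol, with the 4-cyanophenyl member the lower.

For the reaction energy in the zero-point-corrected energy the calculation returns 15.5 kcal/mol for the 4-cyanophenyl member and 19.1 kcal/mol for the (methoxycarbonyl)methyl member; the two differ by 3.6 kcal/mol, with the 4-cyanophenyl member the lower.

The difference, the (methoxycarbonyl)methyl member's reaction energy less the 4-cyanophenyl member's, is what a formal exchange would cost or give: the (methoxycarbonyl)methyl member's reaction forwards together with the 4-cyanophenyl member's backwards.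

Between electronic energy and the zero-point-corrected energy the shifts in reaction energy are -4.6 kcal/mol for the 4-cyanophenyl member, -4.8 kcal/mol for the (methoxycarbonyl)methyl member; that takes the difference from +3.8 kcal/mol to +3.6 kcal/mol: a change of 0.2 kcal/mol.

The count for this class covers 46 pairs built from 46 reactions: this change of the kind of energy shifts a reaction energy by 5.3 kcal/mol and the difference within a pair by 0.2 kcal/mol, median sizes; in eight pairs out of ten the difference changes by at most 0.3 kcal/mol; ranking is possible in electronic energy for 29 pairs: in the zero-point-corrected energy the ranking comes out the same in 27, opposite in none, too close to call in 2; this pair is part of that count.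

In the case of one more pair from this class, the difference in electronic energy is kept as the estimate in the zero-point-corrected energy, with 0.3 kcal/mol either way covering eight cases out of ten; of the 29 ranked pairs the ranking survives in 27; one reaction energy alone shifts by 5.3 kcal/mol in the median, at least double the 0.2 kcal/mol of a difference; agreement between the two settings is counted; the accuracy of the harmonic treatment is a separate matter.

This pair: a change of 0.2 kcal/mol in the difference, within the 0.3 kcal/mol that covers eight pairs in ten; and the 4-cyanophenyl member keeps the lower reaction energy from electronic energy to the zero-point-corrected energy.

How often such an estimate holds was counted on some computed cases of the class; for further cases it may hold less often.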